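Which bonds have to be made and broken in `N#C[C:9]1=[CH:8]CC[CH:3]=[CH:1]1.CCOC(=O)[C:2]#[CH:6]>>CCOC(=O)[C:2]1=[CH:6][C@H:3]2CC[C@@H:8]1[C:9](C#N)=[CH:1]2`? C8-C2 and C3-C6 form, and none has to break outright.

What else changes in the drawing? C8-C9 drops to a single bond, C1-C3 drops to a single bond, and C9-C1 rises to a double bond. C2-C6 is drawn triple on the left and double on the right. The cyano group stands on C9 and the ester group on C2. Two methylene groups link C8 and C3 in the six-membered ring of the left-hand partner.

What kind of step is this?

As drawn, from left to right, this step is a Diels-Alder reaction with an alkyne as the dienophile.

Turning an acyl group about its bond to the alkyne carbon can give more than one saddle point, and only one of them is given here, so its barrier is not shown to be the lowest; in a check of twelve reactions of ester and ketone alkynes (b3lyp-d3bj with def2-svp, three starts each, one group turned) two or three were found, the next about as high as the lowest on ten.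

Where do the structures come from? The saddle point and the minima on both sides were optimised at B3LYP-D3(BJ)/def2-SVP, and at that saddle point the reacting atoms form a ring of six atoms. Every other level here is a single point on those structures.

How high is the barrier, then, and what is the energy of the whole step? The setting, unless another is named: electronic energy, B3LYP-D3(BJ)/def2-SVP, the gas phase, with a barrier measured from the separated molecules. For the saddle point, the calculation has a 10.0 kcal/mol barrier at B3LYP-D3(BJ)/def2-SVP in the gas phase, in electronic energy, above the separated molecules. The step as a whole comes with a -61.2 kcal/mol reaction energy at B3LYP-D3(BJ)/def2-SVP in the gas phase, in electronic energy, between the separate, relaxed molecules of the two sides.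

What does M06-2X/6-311+G(d,p) make of this saddle point? The single point there yields a 15.5 kcal/mol barrier at M06-2X/6-311+G(d,p)//B3LYP-D3(BJ)/def2-SVP in the gas phase, in electronic energy, above the separated molecules. Set beside the starting value, with B3LYP-D3(BJ)/def2-SVP as the reference, M06-2X/6-311+G(d,p)//B3LYP-D3(BJ)/def2-SVP gives a barrier, counted from the separated molecules, that is 5.5 kcal/mol higher, in electronic energy in the gas phase. For the whole step, this level has a -58.4 kcal/mol reaction energy at M06-2X/6-311+G(d,p)//B3LYP-D3(BJ)/def2-SVP in the gas phase, in electronic energy, between the separate, relaxed molecules of the two sides.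

And PBE0-D3(BJ)/def2-TZVP? Its single point yields an 11.1 kcal/mol barrier at PBE0-D3(BJ)/def2-TZVP//B3LYP-D3(BJ)/def2-SVP in the gas phase, in electronic energy, above the separated molecules. Set beside the same starting value, with B3LYP-D3(BJ)/def2-SVP as the reference, PBE0-D3(BJ)/def2-TZVP//B3LYP-D3(BJ)/def2-SVP gives a barrier, counted from the separated molecules, that is 1.1 kcal/mol higher, in electronic energy in the gas phase. For the whole step, this level has a -64.8 kcal/mol reaction energy at PBE0-D3(BJ)/def2-TZVP//B3LYP-D3(BJ)/def2-SVP in the gas phase, in electronic energy, between the separate, relaxed molecules of the two sides.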